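Start with what sits on the reacting atoms, and read it off the drawing: `CC[O:7][C@:8]1(C[Si](C)(C)C)[N:3]=[N:6]1>>CC[O:7][C:8]C[Si](C)(C)C.[N:3]#[N:6]`. The step drawn here, read from left to right, is a loss of dinitrogen from a diazirine to a carbene. What do you see in the reactant? You see a three-membered ring of C8, N3 and N6, with a double bond between the two nitrogens. Each nitrogen is bonded to the other nitrogen and to C8, and it carries no further group. And what does C8 carry beyond the ring? You find two groups on it: an ethoxy group, bound through O7, and a methylene carbon. That methylene carbon bears a trimethylsilyl group, which places the silicon one carbon away from C8, with three methyl groups of its own. Which bonds change? C8-N3 breaks and C8-N6 breaks, and the ring is gone. What is new on the right-hand side? N3-N6 rises to a triple bond, in a separate molecule of dinitrogen. C8 now has two bonds where it had four, one to O7 and one to the methylene carbon.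

Gas phase, electronic energies, barriers from the reactant at its lowest located minimum; the geometries come from B3LYP-D3(BJ)/def2-SVP. +0.1 kcal/mol: by so much this step's barrier moves from B3LYP/def2-SVP, 27.0 kcal/mol, to B3LYP-D3(BJ)/def2-SVP, 27.1 kcal/mol. In its class, 57 steps computed alike, the same change comes to -0.2 kcal/mol in the median and to between -0.9 kcal/mol and +0.7 kcal/mol in eight of ten: this step lies inside that span. The class's median move is small, -0.2 kcal/mol, so it is the allowance that counts; for a next step computed alike expect the barrier at B3LYP-D3(BJ)/def2-SVP within 0.9 kcal/mol of its barrier at B3LYP/def2-SVP plus the class's median: the sum lay that near in eight of ten or more of the steps counted. If nothing is added, this step's barrier at B3LYP/def2-SVP is 0.1 kcal/mol off the one at B3LYP-D3(BJ)/def2-SVP; once the median is added the distance is 0.3 kcal/mol (the sum: 26.8 kcal/mol): within the allowance; on this step the median added makes the miss larger, not smaller. None of the 57 steps counted is this step.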